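In `C[C:2](=[O:9])[N-:7][N+:5]#[C:6]c1ccccn1>>C[c:2]1[o:9][c:6](-c2ccccn2)[n:5][n:7]1`, an acetyl group stands at one end of the reacting chain and a pyridine ring at the other: C2 is the acetyl carbon, with its methyl group and the carbonyl oxygen O9, and C6 bears the pyridine ring through the ring carbon next to the pyridine nitrogen. As drawn, from left to right, this step is a ring closure of an N-acyl nitrile imine to a 1,3,4-oxadiazole.

The reactant, `C[C:2](=[O:9])[N-:7][N+:5]#[C:6]c1ccccn1`, is an open chain running from C2 through N7 and N5 to C6. It is neutral overall and is drawn with two formal charges: a negative charge on N7 and a positive charge on N5, the latter atom joined to C6 by a triple bond. The product, `C[c:2]1[n:7][n:5][c:6](-c2ccccn2)[o:9]1`, carries no formal charge and contains a five-membered ring of two carbons, two nitrogens and one oxygen. The two drawn molecules are isomers, and the count of molecules is one on each side. The one new bond is C6-O9, between the carbonyl oxygen and the carbon at the other end of the chain, and it closes the ring. As drawn, no bond breaks. In a drawing of the ring with localised double bonds, C2-O9 drops to a single bond, N7-C2 rises to a double bond, and C6-N5 drops to a double bond.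

Throughout this class one molecule becomes another; the geometries, the harmonic frequencies and the energies all come from one level, B3LYP-D3(BJ)/def2-SVP in the gas phase; for both reaction energies the reactant side's energy is taken off the product side's: a difference between the reactant and the product, each at its lowest located minimum; free energies are for ideal gases at 298.15 K, each species at 1 atm. This step's reaction energy: -33.3 kcal/mol in electronic energy, -29.0 kcal/mol in free energy; the correction is +4.3 kcal/mol. Of this correction +0.9 kcal/mol is zero-point energy and thermal enthalpy and +3.4 kcal/mol the entropy term. Over 14,077 computed steps of every class in which one molecule becomes another (up to 26 non-hydrogen atoms), the median correction is 0.0 kcal/mol, four in five from -1.7 kcal/mol to +2.8 kcal/mol; so a step of no known class is estimated by its electronic reaction energy unchanged, with 2.8 kcal/mol as the margin. Among 134 counted steps of this class the median correction is +3.7 kcal/mol; +3.3 kcal/mol to +4.4 kcal/mol holds four in five; the step told here stands inside that range. To estimate the reaction energy in free energy of a further step of this class, add 3.7 kcal/mol to its electronic reaction energy and allow 0.7 kcal/mol (how far that range reaches from its median); a margin here is on the correction alone, not on the reaction energy's own accuracy. Worked on this step, the rule by the count of molecules keeps -33.3 kcal/mol; computed: -29.0 kcal/mol; 4.3 kcal/mol apart, outside the count's margin of 2.8 kcal/mol. Worked with the class's median, -33.3 kcal/mol plus 3.7 kcal/mol comes to -29.6 kcal/mol, 0.6 kcal/mol from the computed -29.0 kcal/mol, inside the class's margin of 0.7 kcal/mol; on this step the class's rule is the closer of the two. For steps of this kind the more reliable ωB97M-V/def2-TZVP puts the electronic reaction energy about 9 kcal/mol lower than B3LYP-D3(BJ)/def2-SVP does, which would make it about -42 kcal/mol for this step.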